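`COC(=O)[C@@:6]12C[C@@H](C)[C@@H:2]([CH:8]=[CH:3]1)[O:4][C:7]2=O`

How high is the barrier of the step below, and which number does that word stand for?

The bonds to be broken, C6-C7 and C2-O4, stand in the reaction as drawn, `COC(=O)[C@@:6]12C[C@@H](C)[C@@H:2]([CH:8]=[CH:3]1)[O:4][C:7]2=O>>COC(=O)[C:6]1=[CH:3][CH:8]=[CH:2][C@H](C)C1.O=[C:7]=[O:4]`. C7 carries a carbonyl oxygen and is bonded to O4, and O4 is bonded to C2, so a bridge of two atoms spans C6 and C2. That bridge leaves as a molecule of its own. C6-C3 and C8-C2 each rise to a double bond, C3-C8 drops to a single bond, and O4-C7 rises to a double bond. What stays behind is a six-membered ring with two double bonds and the ester group.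

The step drawn here, read from left to right, is a retro-Diels-Alder loss of carbon dioxide from the bicyclic adduct of a 2-pyrone and an alkene.

How high does the saddle point of this step stand? Which value goes with which kind of energy? From which point is the count made? Throughout, energies are given in electronic energy at ωB97M-V/def2-TZVP//B3LYP-D3(BJ)/def2-SVP in the gas phase, unless something else is named, and a barrier is counted from the reactant at its lowest located minimum.

The first rung of the ladder is a 35.8 kcal/mol barrier above the reactant at its lowest located minimum, in electronic energy at ωB97M-V/def2-TZVP//B3LYP-D3(BJ)/def2-SVP in the gas phase. Zero-point energy comes next, and with it the step has a 33.4 kcal/mol barrier above the reactant at its lowest located minimum, in electronic energy with zero-point energy at ωB97M-V/def2-TZVP//B3LYP-D3(BJ)/def2-SVP in the gas phase. The next rung is a 33.8 kcal/mol barrier above the reactant at its lowest located minimum, in enthalpy at ωB97M-V/def2-TZVP//B3LYP-D3(BJ)/def2-SVP in the gas phase. For free energy, the calculation arrives at a 32.9 kcal/mol barrier above the reactant at its lowest located minimum, in free energy (harmonic, 1 atm) at ωB97M-V/def2-TZVP//B3LYP-D3(BJ)/def2-SVP in the gas phase.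

The treatment of low modes after Grimme gives each vibration an entropy between that of a harmonic oscillator and that of a free rotor, nearer the rotor the softer the vibration, while zero-point energy and enthalpy stay harmonic. With this treatment the step has a 33.0 kcal/mol barrier above the reactant at its lowest located minimum, in free energy (low modes after Grimme, 1 atm) at ωB97M-V/def2-TZVP//B3LYP-D3(BJ)/def2-SVP in the gas phase.

What remains on the ladder is the standard state. The harmonic route then ends at a 32.9 kcal/mol barrier above the reactant at its lowest located minimum, in free energy (harmonic, 1 M) at ωB97M-V/def2-TZVP//B3LYP-D3(BJ)/def2-SVP in the gas phase. The route with the low modes ends at a 33.0 kcal/mol barrier above the reactant at its lowest located minimum, in free energy (low modes after Grimme, 1 M) at ωB97M-V/def2-TZVP//B3LYP-D3(BJ)/def2-SVP in the gas phase.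

And the starting point of the count? The reactant is one molecule, so there is no pair of partners to separate. The minimum at the reactant end of the path is a starting point of its own, and from it the saddle point stands at a 35.8 kcal/mol barrier above the minimum at the reactant end of the path, in electronic energy at ωB97M-V/def2-TZVP//B3LYP-D3(BJ)/def2-SVP in the gas phase.

Where does the step lead? The calculation finds a reaction energy between the minima at the two ends of the path, in electronic energy at B3LYP-D3(BJ)/def2-SVP in the gas phase that comes to -13.7 kcal/mol. It also has a reaction energy between the minima at the two ends of the path, in electronic energy at ωB97M-V/def2-TZVP//B3LYP-D3(BJ)/def2-SVP in the gas phase that comes to -9.7 kcal/mol.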